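Two bonds have to break in `C[C:1]1=[C:6](Oc2ccccc2)[CH2:7][C:5](=O)[O:2][CH2:9]1>>C[C:1]([C:6](Oc1ccccc1)=[CH2:7])=[CH2:9].O=[C:5]=[O:2]`: C7-C5 and C9-O2. Walking round the ring of the reactant `C[C:1]1=[C:6](Oc2ccccc2)[CH2:7][C:5](=O)[O:2][CH2:9]1`: C1 carries the methyl group, C6 carries the phenoxy group, then come C7, C5 with its carbonyl oxygen, O2 and C9, and C9 closes back onto C1, six ring atoms in all. With both bonds gone, the ring comes apart into two molecules: C5 and O2 leave as carbon dioxide `O=[C:5]=[O:2]`, and C1, C6, C7 and C9 remain as the diene `[CH2:9]=[C:1](C)[C:6](=[CH2:7])Oc1ccccc1`, with C7 and C9 as its two methylene ends. In the drawn products, C7-C6 rises to a double bond, C1-C9 rises to a double bond, C6-C1 drops to a single bond and O2-C5 rises to a double bond.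

The step drawn here, read from left to right, is a retro-hetero-Diels-Alder loss of carbon dioxide from a 3,6-dihydro-2-pyranone to a diene.

The saddle point and the minima on both sides were optimised at B3LYP-D3(BJ)/def2-SVP, in gas phase; every other level below is a single point on those geometries. Where does the saddle point lie above the reactant, and how far does that number differ from level to level? And what does the energy between the two sides come to at each level?

Barriers are counted from the reactant at its lowest located minimum; unless something else is named they are given in electronic energy, in the gas phase, at B3LYP-D3(BJ)/def2-SVP. Three other levels to go through, one at a time. Set against B3LYP-D3(BJ)/def2-SVP, B3LYP/6-31G(d)//B3LYP-D3(BJ)/def2-SVP moves the barrier, counted from the reactant at its lowest located minimum, by 0.2 kcal/mol, which counts as about the same, both in electronic energy in the gas phase. Next in line, set against B3LYP-D3(BJ)/def2-SVP, B3LYP-D3(BJ)/6-31G(d)//B3LYP-D3(BJ)/def2-SVP lowers the barrier, counted from the reactant at its lowest located minimum, by 1.1 kcal/mol, both in electronic energy in the gas phase. And then, set against B3LYP-D3(BJ)/def2-SVP, B3LYP-D3(BJ)/def2-TZVP//B3LYP-D3(BJ)/def2-SVP lowers the barrier, counted from the reactant at its lowest located minimum, by 2.3 kcal/mol, both in electronic energy in the gas phase.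

And the barriers themselves, level by level? On the geometries optimised at B3LYP-D3(BJ)/def2-SVP, the saddle point's and those of the minima on both sides, the barrier in electronic energy above the reactant at its lowest located minimum in the gas phase comes to 32.4 kcal/mol at B3LYP-D3(BJ)/def2-SVP, 32.6 kcal/mol at B3LYP/6-31G(d), 31.3 kcal/mol at B3LYP-D3(BJ)/6-31G(d) and 30.1 kcal/mol at B3LYP-D3(BJ)/def2-TZVP.

Now the two sides, the diene plus carbon dioxide against the reactant. The step has a 3.5 kcal/mol reaction energy in electronic energy between the separate, relaxed molecules of the two sides at B3LYP-D3(BJ)/def2-SVP in the gas phase. Beside that stands a 0.3 kcal/mol reaction energy in electronic energy between the separate, relaxed molecules of the two sides at B3LYP/6-31G(d)//B3LYP-D3(BJ)/def2-SVP in the gas phase. Then comes a 4.7 kcal/mol reaction energy in electronic energy between the separate, relaxed molecules of the two sides at B3LYP-D3(BJ)/6-31G(d)//B3LYP-D3(BJ)/def2-SVP in the gas phase. The remaining entry is a -2.9 kcal/mol reaction energy in electronic energy between the separate, relaxed molecules of the two sides at B3LYP-D3(BJ)/def2-TZVP//B3LYP-D3(BJ)/def2-SVP in the gas phase. Outside that comparison, ωB97M-V/def2-TZVP gives this step a reaction energy of +2.1 kcal/mol on the same geometries. Whether the step is uphill or downhill therefore depends on the level. ωB97M-V/def2-TZVP also gives this step a barrier of 37.6 kcal/mol.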